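In `[CH2:4]=[CH:9][C:3](=[CH2:8])C=O` the carbon C3 carries a formyl group and joins two other carbons: a double bond runs to the methylene end C8, and a single bond to C9, which is double-bonded to the methylene end C4. In `[O:7]=[CH:5]Cc1ccc(F)cc1` the aldehyde carbon C5 is double-bonded to O7 and carries a methylene linked to a para-fluorophenyl ring. The step as drawn is `O=C[C:3]([CH:9]=[CH2:4])=[CH2:8].Fc1ccc(C[CH:5]=[O:7])cc1>>O=C[C:3]1=[CH:9][CH2:4][O:7][C@H:5](Cc2ccc(F)cc2)[CH2:8]1`. As drawn, from left to right, this step is a hetero-Diels-Alder reaction of a diene with a heterodienophile. C8-C5 forms and C4-O7 forms, and these two new bonds close a six-membered ring in `O=C[C:3]1=[CH:9][CH2:4][O:7][C@H:5](Cc2ccc(F)cc2)[CH2:8]1`. C5-O7 drops to a single bond, C8-C3 drops to a single bond, C9-C4 drops to a single bond, and C3-C9 rises to a double bond. The path followed here is exo.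

The forecaster reasoned that both partners are electron-poor. It reasoned that the formyl group lowers the frontier orbitals of the diene. The forecaster judged the aldehyde carbonyl a poor electron donor. Neither normal nor inverse demand should then be strongly favoured. With no catalyst and no solvent, the barrier should stand somewhat above that of an all-carbon case. For the energy of the whole step, the forecaster reasoned that two carbon-carbon pi bonds and a carbon-oxygen pi bond are traded for two sigma bonds and a new carbon-carbon double bond. It judged that the carbonyl pi bond is strong and that the carbon-oxygen sigma bond is only moderately stronger. The release should therefore be smaller than in an all-carbon case, and the conjugation with the formyl group should help. The step should be moderately downhill.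

Unless the sentence names something else, read every energy as electronic energy at ωB97M-V/def2-TZVP on geometries from B3LYP-D3(BJ)/def2-SVP in the gas phase and every barrier as measured from the separated molecules. The calculation arrives at a barrier of 23.5 kcal/mol in electronic energy above the separated molecules at ωB97M-V/def2-TZVP//B3LYP-D3(BJ)/def2-SVP in the gas phase. The blind forecast of 28.0 kcal/mol for the barrier in electronic energy above the separated molecules at ωB97M-V/def2-TZVP//B3LYP-D3(BJ)/def2-SVP in the gas phase turned out 4.5 kcal/mol too high.

A second starting point is the complex that the two partners form. From there the same saddle point carries a barrier of 27.3 kcal/mol in electronic energy above the complex of the two partners at ωB97M-V/def2-TZVP//B3LYP-D3(BJ)/def2-SVP in the gas phase. Counted from the complex of the two partners the barrier in electronic energy at B3LYP-D3(BJ)/def2-SVP in the gas phase is 5.3 kcal/mol higher than counted from the separated molecules. The depth of the complex is no sharp number here: in a double-zeta basis close partners borrow each other's basis functions, and that lowers both the complex and the transition state by a few kcal/mol against the separated molecules.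

The next question concerns the level of theory, with the structures left as they stand. Side by side, with the saddle point and the minima on both sides kept as optimised at B3LYP-D3(BJ)/def2-SVP, the barrier in electronic energy above the separated molecules in the gas phase comes to 17.1 kcal/mol at B3LYP-D3(BJ)/def2-SVP, 21.2 kcal/mol at B3LYP-D3(BJ)/def2-TZVP, 23.5 kcal/mol at M06-2X/def2-TZVP, 23.0 kcal/mol at ωB97X-D/6-311+G(d,p) and 23.5 kcal/mol at ωB97M-V/def2-TZVP. Set against the geometry's own level, from B3LYP-D3(BJ)/def2-SVP to B3LYP-D3(BJ)/def2-TZVP//B3LYP-D3(BJ)/def2-SVP the barrier, counted from the separated molecules, rises by 4.1 kcal/mol; both barriers are in electronic energy in the gas phase. Likewise, from B3LYP-D3(BJ)/def2-SVP to M06-2X/def2-TZVP//B3LYP-D3(BJ)/def2-SVP the barrier, counted from the separated molecules, rises by 6.4 kcal/mol; both barriers are in electronic energy in the gas phase. In the same way, from B3LYP-D3(BJ)/def2-SVP to ωB97X-D/6-311+G(d,p)//B3LYP-D3(BJ)/def2-SVP the barrier, counted from the separated molecules, rises by 5.9 kcal/mol; both barriers are in electronic energy in the gas phase.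

The path ends with a -28.8 kcal/mol reaction energy in electronic energy between the minima at the two ends of the path at ωB97M-V/def2-TZVP//B3LYP-D3(BJ)/def2-SVP in the gas phase. The geometry's own level gives a -27.4 kcal/mol reaction energy in electronic energy between the minima at the two ends of the path at B3LYP-D3(BJ)/def2-SVP in the gas phase. Next comes a -32.6 kcal/mol reaction energy in electronic energy between the separate, relaxed molecules of the two sides at ωB97M-V/def2-TZVP//B3LYP-D3(BJ)/def2-SVP in the gas phase. The blind forecast of -18.0 kcal/mol for the reaction energy in electronic energy between the separate, relaxed molecules of the two sides at ωB97M-V/def2-TZVP//B3LYP-D3(BJ)/def2-SVP in the gas phase turned out 14.6 kcal/mol too high.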